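`O=[C:9]=[CH:1]Cl.O=[C:3]=[CH:8]Cl`

Each reactant carries one chlorine and one hydrogen on its end carbon, C1 in the one and C8 in the other, and that end carbon is double-bonded to a central carbon, C9 and C3 respectively, which is in turn double-bonded to oxygen: `O=[C:9]=[CH:1]Cl.O=[C:3]=[CH:8]Cl>>O=[C:9]1[C@H:1](Cl)[C:3](=O)[C@@H:8]1Cl`. The step drawn here, read from left to right, is a [2+2] cycloaddition of two ketenes to a cyclobutane-1,3-dione. The two reactants are one and the same molecule, a ketene with a chlorine on its end carbon, told apart here by their labels alone. The product side holds a single molecule, a four-membered ring made of carbon atoms. Two new bonds close it: C1-C3 forms between the chlorine-bearing end of one reactant and the central carbon of the other, and C9-C8 forms between the remaining pair. C1-C9 drops to a single bond, and C8-C3 drops to a single bond. In the ring, C9 and C3 face each other as ketone carbons, while C1 and C8 face each other, each drawn as a stereocentre bearing chlorine and hydrogen. One set of geometries, optimised at B3LYP-D3(BJ)/def2-SVP, serves both levels; the energies are electronic, in the gas phase; each reaction energy is taken between the separate, relaxed molecules of the two sides. From B3LYP/def2-SVP to B3LYP-D3(BJ)/def2-SVP this step's reaction energy goes from -27.7 kcal/mol to -32.9 kcal/mol: a shift of -5.2 kcal/mol. Among the 52 steps counted for this class, shifts run from -7.9 kcal/mol to -5.2 kcal/mol in eight cases of ten, with a median of -7.3 kcal/mol; this step is among those counted and lies at the upper end of that span. For a further step of this class, take 7.3 kcal/mol off its reaction energy at B3LYP/def2-SVP to estimate the one at B3LYP-D3(BJ)/def2-SVP; the margin is 2.1 kcal/mol, as far as that span reaches from the median; what the margin covers is the shift's spread among the counted steps, not the error of either level. Applied to this step, the rule turns -27.7 kcal/mol into -35.0 kcal/mol (less 7.3 kcal/mol); at B3LYP-D3(BJ)/def2-SVP the calculation gives -32.9 kcal/mol, a gap of 2.1 kcal/mol, inside the margin.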